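The bonds to make in `CC(C)[C:6]#[N+:7][CH2-:5].CCC[C:4]#[N:1]>>CCC[C:4]1=[N:1][CH2:5][N:7]=[C:6]1C(C)C` are C6-C4 and C5-N1. In `[CH2-:5][N+:7]#[C:6]C(C)C`, C5 is the methylene end and C6 is the carbon that carries the isopropyl group. In `CCC[C:4]#[N:1]`, C4 and N1 are the two ends of the cyano group. C4-N1 is drawn triple there and double in the product, `CCCC1=NCN=C1C(C)C`, C6-N7 also goes from triple to double, and nothing is drawn as broken. The new ring in that product has five atoms.

Now swap one thing. The propyl group on C4 makes way for an oxazol-2-yl group, as in `[N:1]#[C:4]c1ncco1`, and the partner `[CH2-][N+]#CC(C)C` stays as it was. That ring holds one oxygen and one nitrogen, and it is joined to C4 through the carbon between them. C4 takes on a new bond, and the changed group sits right on it.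

What does the swap do to the barrier? What does it do to C6-C4 and C5-N1 at the transition state? Where does the step end?

For the energies, the setting, unless another is named: electronic energy, ωB97M-V/def2-TZVP//B3LYP-D3(BJ)/def2-SVP, the gas phase, with a barrier measured from the separated molecules. On the barrier, going from the propyl member to the oxazol-2-yl member lowers the barrier in electronic energy above the separated molecules at ωB97M-V/def2-TZVP//B3LYP-D3(BJ)/def2-SVP in the gas phase by 7.9 kcal/mol, from 8.3 kcal/mol to 0.4 kcal/mol.

Next come the two transition states, bond by bond. The bond orders are of Wiberg's kind, in the IAO basis, at B3LYP-D3(BJ)/def2-SVP. In the calculation, the transition state is early in both members.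

The bond to look at now is C6-C4, which closes on the carbon that carries the group. For that bond and for the pair, the two members are about the same in the mean share of their change in bond order that the two forming bonds have made and the share of its change in bond order that C6-C4 has made, all at the transition state.

C5-N1 stands at the nitrogen end of the cyano group, one atom on from the changed carbon. Here C5-N1 stands at 20% of its change in bond order at the transition state of the propyl member, and C5-N1 stands at 15% of its change in bond order at the transition state of the oxazol-2-yl member.

How evenly do the two bonds change in each member? The synchronicity at the transition state of the propyl member, 0.85, is larger than that at the transition state of the oxazol-2-yl member, 0.77.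

Both members end at a ring, the oxazol-2-yl one at `CC(C)C1=NCN=C1c1ncco1`. For the step as a whole, the reaction energy in electronic energy between the separate, relaxed molecules of the two sides at ωB97M-V/def2-TZVP//B3LYP-D3(BJ)/def2-SVP in the gas phase for the oxazol-2-yl member, -73.6 kcal/mol, is lower than that for the propyl member, -64.3 kcal/mol.

The method that produced the geometries has its own pair of barriers: the barrier in electronic energy above the separated molecules at B3LYP-D3(BJ)/def2-SVP in the gas phase for the oxazol-2-yl member, -2.7 kcal/mol, is lower than that for the propyl member, 5.4 kcal/mol.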